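`CC[C:8]([CH:3]=[CH2:9])=[CH2:4].N#C/[CH:6]=[CH:2]\C#N`

An ethyl group sits on C8 of `CC[C:8]([CH:3]=[CH2:9])=[CH2:4]`, a diene whose two ends are the methylene carbons C4 and C9, with C3 bearing one hydrogen between C8 and C9. One cyano group and one hydrogen sit on each of C6 and C2 in `N#C/[CH:6]=[CH:2]\C#N`, an alkene drawn with its two cyano groups cis. The product side holds one molecule, `CC[C:8]1=[CH:3][CH2:9][C@@H:6](C#N)[C@@H:2](C#N)[CH2:4]1`.

As drawn, from left to right, this step is a Diels-Alder reaction.

What ring does the product contain? It is a cyclohexene: a six-membered carbon ring made of C8, C3, C9, C6, C2 and C4, in that order.

Which bonds are new on the product side? C9-C6 forms, joining one end of the diene to one alkene carbon. C4-C2 forms, joining the other end to the other alkene carbon.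

What becomes of the double bonds of the two reactants? C9-C3 drops to a single bond, and so does C8-C4. C6-C2 drops to a single bond as well. C3-C8, drawn single in the diene, rises to a double bond.

What do the new bonds create at C6 and C2? Each of these carbons is a stereocentre in the product, and the two cyano groups are drawn cis on the ring.

All energies are electronic energies in the gas phase; the geometries come from B3LYP-D3(BJ)/def2-SVP and stay the same at both levels; by reaction energy is meant the difference between the separate, relaxed molecules of the two sides.

This step's reaction energy is -48.5 kcal/mol at M06-2X/def2-TZVP and -50.7 kcal/mol at ωB97M-V/def2-TZVP; the shift is -2.2 kcal/mol.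

Over 4,069 counted steps of this class, the median shift is -2.7 kcal/mol, with eight of ten between -4.1 kcal/mol and -1.8 kcal/mol; this step is among those counted and lies inside that span.

For a further step of this class, take 2.7 kcal/mol off its reaction energy at M06-2X/def2-TZVP to estimate the one at ωB97M-V/def2-TZVP; 1.4 kcal/mol is the margin, that span's farthest reach from its median; such a margin covers the move from one level to the other and says nothing of the error left at the second.

Applied to this step, the rule turns -48.5 kcal/mol into -51.2 kcal/mol (less 2.7 kcal/mol); the value computed at ωB97M-V/def2-TZVP is -50.7 kcal/mol, a gap of 0.5 kcal/mol, inside the margin.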